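Let us start with what is drawn on the board: `COC(=O)C[C:8]1=[CH:4][CH:3]=[CH:5][C@:7]1(C)[CH:2]=O>>COC(=O)C[C:8]1=[C:7](C)[C@@H:5]([CH:2]=O)[CH:3]=[CH:4]1`. On the left, the ring has five members, all carbon. C7 is the ring carbon with four carbon neighbours: C5, C8, a methyl group and C2, the carbon of the formyl group. Next to it, C5 carries a hydrogen and is double-bonded to C3. On the other side of C7 stands C8, double-bonded to C4, and C8 carries a methylene group that leads to the methyl ester. The ester arm stays on C8 on both sides of the arrow.

The step drawn here, read from left to right, is a [1,5]-sigmatropic shift of an acyl group around a cyclopentadiene ring.

Now the right side. C2 sits on C5, and C7 keeps its methyl group. So C2-C5 forms and C2-C7 breaks. In the drawing, C7-C8 rises to a double bond, and so does C3-C4. C5-C3 drops to a single bond, and so does C4-C8.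

That leaves several things open for us, and we need two conventions for the numbers that answer them. For everything on the board from here, the level is B3LYP-D3(BJ)/def2-SVP in the gas phase and the energies are given in electronic energy, unless something else is named; a barrier is counted from the minimum at the reactant end of the path. In the same way, charges are IAO charges and bond orders are Wiberg bond orders in the IAO basis.

Where does the transition state lie? The transition state lies at 41% of the stretch of the path in which the bonds change. And how far have the bond changes come there? Judged by how far the bond changes have come, the transition state is central. How high is this saddle point? The calculation gives a barrier of 14.6 kcal/mol in electronic energy above the minimum at the reactant end of the path at B3LYP-D3(BJ)/def2-SVP in the gas phase. Beside it we write a barrier of 15.2 kcal/mol in electronic energy above the minimum at the reactant end of the path at ωB97M-V/def2-TZVP//B3LYP-D3(BJ)/def2-SVP in the gas phase.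

Do the two bonds at C2 change one after the other, or as a pair? Along the path C2-C7 and C2-C5 change together. Which of the two has come further at the transition state? At the transition state, C2-C7 and C2-C5 are about equally far along.

Now we walk on along the path and keep our eyes on C2, which stands between C5 and C7. At 51% of the stretch of the path in which the bonds change the electronic energy at B3LYP-D3(BJ)/def2-SVP in the gas phase is 11.4 kcal/mol above the minimum at the reactant end of the path, with C2-C5 at 1.70 Å (bond order 0.71), C2-C7 at 2.01 Å (0.24). We stay with the same atom and its bonds to C5 and C7 at the next stop on the board. At 98% of that stretch the energy is 4.1 kcal/mol, with C2-C5 at 1.56 Å (bond order 0.88), C2-C7 at 2.26 Å (0.09).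

The point at 98% of that stretch is not the path's end: its energy stands 2.9 kcal/mol above the minimum at the product end of the path. The step as drawn carries a 1.2 kcal/mol reaction energy in electronic energy between the minima at the two ends of the path at B3LYP-D3(BJ)/def2-SVP in the gas phase.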